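Which atoms in this step change partners, and what sits around them?

In `C[S@@:4](=O)[O:8][CH2:6][C:1]#[C:9]CC#N>>C[S@@:4](=O)(=[O:8])[C:9](CC#N)=[C:1]=[CH2:6]`, sulfur S4 carries a methyl group and an oxo oxygen beside O8, and alkyne carbon C9 carries a cyanomethyl group. The step drawn here, read from left to right, is a [2,3] rearrangement of a propargyl sulfinate to an allenyl sulfone.

Take the left-hand molecule, the sulfinate ester, as an open chain: from S4 it runs through O8 and the methylene carbon C6 to C1, and C1 is triply bonded to C9. The right-hand molecule, the allenyl sulfone, is an open chain as well: S4 holds two doubly bonded oxygens, one of them O8, and a direct bond to C9. Its allene unit is C9, C1 and C6, with C6 as the methylene end and the sulfur and the cyanomethyl group both on C9.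

Now compare the two drawings bond by bond. C9-S4 forms, joining sulfur to the alkyne carbon that bears the cyanomethyl group. C6-O8 breaks, so O8 has S4 as its one partner on the right. O8-S4 rises to a double bond, and C1-C6 rises to a double bond as well. C9-C1, triple on the left, is drawn as a double bond on the right.

The geometries come from B3LYP-D3(BJ)/def2-SVP and stay the same at both levels; electronic energies in the gas phase are used throughout; reaction energies are differences between the reactant and the product, each at its lowest located minimum. At B3LYP-D3(BJ)/def2-SVP this step's reaction energy is -2.3 kcal/mol; at B3LYP-D3(BJ)/def2-TZVP it is -16.5 kcal/mol: a shift of -14.2 kcal/mol. Among the 78 steps counted for this class, the median shift is -14.3 kcal/mol and eight of ten fall between -15.3 kcal/mol and -13.1 kcal/mol; among those counted, this step lies inside that span. On a further step of the class, the reaction energy at B3LYP-D3(BJ)/def2-TZVP is estimated as the one at B3LYP-D3(BJ)/def2-SVP less 14.3 kcal/mol; 1.2 kcal/mol is the margin, that span's farthest reach from its median; what the margin covers is the shift's spread among the counted steps, not the error of either level. This step by the rule: -2.3 kcal/mol less 14.3 kcal/mol comes to -16.6 kcal/mol; the value computed at B3LYP-D3(BJ)/def2-TZVP is -16.5 kcal/mol; the two values lie 0.1 kcal/mol apart, inside the margin.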